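Read from the labels of `C[c:8]1oc(=O)[cH:5][cH:2][cH:4]1.CC(=O)[C:6]#[CH:7]>>CC(=O)[C:6]1=[CH:7][C@:8]2(C)OC(=O)[C@H:5]1[CH:2]=[CH:4]2`, the bonds to be made are C5-C6 and C8-C7, and no pair of atoms loses its bond outright.

The step drawn here, read from left to right, is a Diels-Alder reaction of a 2-pyrone with an alkyne.

The pyrone `C[c:8]1[cH:4][cH:2][cH:5]c(=O)o1` is a six-membered ring of five carbons and one oxygen, with a carbonyl group next to that oxygen and a methyl group on the ring carbon at the oxygen's other side. Its partner `[CH:7]#[C:6]C(C)=O` is a terminal alkyne bearing an acetyl group. The product `CC(=O)[C:6]1=[CH:7][C@@:8]2(C)[CH:4]=[CH:2][C@@H:5]1C(=O)O2` is a bridged bicyclic lactone. In the pyrone, C5 carries a hydrogen and stands next to the carbonyl carbon, while C8 carries the methyl group and the ring oxygen. In the alkyne, C6 carries the acetyl group and C7 a hydrogen. In the product, C5 and C8 are the two bridgeheads, linked by three bridges of two atoms each: C2 and C4; C6 and C7; the oxygen and the carbonyl carbon. C4-C8 drops to a single bond, C5-C2 drops to a single bond, and C2-C4 rises to a double bond. C6-C7, a triple bond in the alkyne, is a double bond in the product.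

Both levels are run on one set of geometries, from B3LYP-D3(BJ)/def2-SVP; each reaction energy is taken between the separate, relaxed molecules of the two sides; the comparison is of electronic energies in the gas phase. For this step the calculation gives a reaction energy of -31.3 kcal/mol at B3LYP/def2-SVP and of -40.3 kcal/mol at B3LYP-D3(BJ)/def2-SVP: the reaction energy shifts by -9.0 kcal/mol. Within the class, over 389 counted steps, shifts run from -10.6 kcal/mol to -7.8 kcal/mol in eight cases of ten, with a median of -9.0 kcal/mol; this step is among those counted and lies inside that span. As to a further step of the class, take 9.0 kcal/mol off its reaction energy at B3LYP/def2-SVP to estimate the one at B3LYP-D3(BJ)/def2-SVP, with a margin of 1.6 kcal/mol, as far as that span reaches from the median; the margin tells how well the one level can stand in for the other in this class, not how accurate either is. Worked on this step, -31.3 kcal/mol less 9.0 kcal/mol makes -40.3 kcal/mol: the value at B3LYP-D3(BJ)/def2-SVP, to the tenth.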